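Which bonds have to be made and broken in `C[Si](C)(C)[C:1](=[CH2:6])[CH-:2][N+:9]#[C:7]C>>C[Si](C)(C)[C:1]1=[CH:2][N:9]=[C:7](C)[CH2:6]1`, and what can be said about the barrier of this step?

C7-C6 has to be made, and the breaking is a matter of bond order: one unit each out of the double bond C1-C6 and the triple bond C7-N9. The step drawn here, read from left to right, is a 1,5-electrocyclisation of a C-vinyl nitrile ylide.

Start with the reactant, `C[Si](C)(C)[C:1](=[CH2:6])[CH-:2][N+:9]#[C:7]C`. Its reacting atoms form an open chain, running C6, C1, C2, N9, C7. C6 is a methylene end, joined to C1 by a double bond. C1 carries the trimethylsilyl group and is joined by a single bond to C2. C2 bears one hydrogen and the formal negative charge. C2 is bonded to N9, which bears the formal positive charge, and N9 is joined by a triple bond to C7. C7 carries a methyl group. So the two ends of the chain are C6 and C7, and the molecule has no ring.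

Now take the changes one at a time. The new bond C7-C6 joins those two ends. C1-C6 drops to a single bond. C2-C1 rises to a double bond. C7-N9, a triple bond in the reactant, is a double bond in the product. The link between C2 and N9 is drawn single on both sides. No hydrogen changes its atom.

The product, `C[Si](C)(C)[C:1]1=[CH:2][N:9]=[C:7](C)[CH2:6]1`, is a five-membered ring of four carbons and one nitrogen, and it carries no formal charge. In it C1 bears the trimethylsilyl group, C2 its hydrogen, C7 the methyl group and C6 two hydrogens.

Geometries from B3LYP-D3(BJ)/def2-SVP; on them electronic energies in the gas phase, barriers from the reactant at its lowest located minimum. 13.4 kcal/mol at B3LYP-D3(BJ)/def2-SVP, 12.2 kcal/mol at B3LYP-D3(BJ)/def2-TZVP: this step's barrier moves by -1.2 kcal/mol between the two. Among the 39 steps of its class computed alike the median move is -0.7 kcal/mol; between -1.1 kcal/mol and -0.5 kcal/mol lie eight of ten: this step lies under the lower end of that span. What to allow for on a next step of this class computed alike: 0.4 kcal/mol around the barrier at B3LYP-D3(BJ)/def2-SVP with the class's median added, as in eight of ten or more of these steps. For this step the sum is 12.7 kcal/mol and the barrier at B3LYP-D3(BJ)/def2-TZVP 12.2 kcal/mol: 0.5 kcal/mol apart, outside the allowance; taken as it is, the barrier at B3LYP-D3(BJ)/def2-SVP misses that at B3LYP-D3(BJ)/def2-TZVP by 1.2 kcal/mol; this step is itself among the 39 steps counted.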